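Which bonds are made and lost in the step `CC[N:5]([C:3](C)=[O:7])[Si:1](C)(C)C>>CC/[N:5]=[C:3](\C)[O:7][Si:1](C)(C)C`, and what sits at its reacting atoms? On the left, N5 carries three groups: an ethyl group, a trimethylsilyl group bonded through Si1, and an acetyl group bonded through C3. Si1 bears three methyl groups, C3 bears one methyl group and a double bond to O7, and no hydrogen stands on N5, C3 or O7. The step drawn here, read from left to right, is a 1,3-shift of a silyl group from nitrogen to oxygen. The left-hand molecule is an amide with silicon on its nitrogen, N5 being the amide nitrogen and O7 the carbonyl oxygen. The right-hand molecule is a silyl imidate, an isomer of the amide, in which O7 carries Si1 and C3 carries both heteroatoms. On the right, N5 is bonded to two atoms, C3 and the ethyl carbon. Si1-O7 is the new bond on the product side, and Si1-N5 is gone. N5-C3, drawn single on the left, rises to a double bond. C3-O7, drawn double on the left, drops to a single bond. Both molecules are neutral, and neither holds a ring.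

Reaction energies are differences between the reactant and the product, each at its lowest located minimum; one set of geometries, optimised at B3LYP-D3(BJ)/def2-SVP, serves both levels; the comparison is of electronic energies in the gas phase. This step's reaction energy is 4.4 kcal/mol at B3LYP-D3(BJ)/def2-SVP and 2.7 kcal/mol at B3LYP-D3(BJ)/def2-TZVP; the shift is -1.7 kcal/mol. For this class (198 counted steps), shifts run from -2.3 kcal/mol to -1.5 kcal/mol in eight cases of ten, with a median of -1.7 kcal/mol; among those counted, this step lies inside that span. Given a further step of the class, take 1.7 kcal/mol off its reaction energy at B3LYP-D3(BJ)/def2-SVP to estimate the one at B3LYP-D3(BJ)/def2-TZVP, allowing 0.6 kcal/mol (how far the span above reaches from its median); the margin tells how well the one level can stand in for the other in this class, not how accurate either is. Worked on this step, 4.4 kcal/mol less 1.7 kcal/mol makes 2.7 kcal/mol: the value at B3LYP-D3(BJ)/def2-TZVP, to the tenth.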